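`FC(F)(F)[C:9]([CH:5]=[CH2:3])=[CH2:4].Fc1ccc(C[CH:8]=[O:6])cc1`

Let's start with the ring of six reacting atoms at the saddle point, C3, C5, C9, C4, O6 and C8, and keep the labels of `FC(F)(F)[C:9]([CH:5]=[CH2:3])=[CH2:4].Fc1ccc(C[CH:8]=[O:6])cc1>>Fc1ccc(C[C@@H:8]2[CH2:3][CH:5]=[C:9](C(F)(F)F)[CH2:4][O:6]2)cc1` in front of you. The step drawn here, read from left to right, is a hetero-Diels-Alder reaction of a diene with a heterodienophile.

Where do those atoms sit in the drawn molecules? In the diene `[CH2:3]=[CH:5][C:9](=[CH2:4])C(F)(F)F`, C3 and C4 are the two methylene ends, and C9 carries the trifluoromethyl group. In the heterodienophile `[O:6]=[CH:8]Cc1ccc(F)cc1`, C8 is double-bonded to O6. Which bonds change? Two bonds form: C3-C8 forms and C4-O6 forms. In the drawing, C5-C9 rises to a double bond, C3-C5 drops to a single bond, C9-C4 drops to a single bond, and C8-O6 drops to a single bond. The product `Fc1ccc(C[C@@H:8]2[CH2:3][CH:5]=[C:9](C(F)(F)F)[CH2:4][O:6]2)cc1` has a six-membered ring that contains O6.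

The transition state is endo. It and the minima on both sides were optimised at B3LYP-D3(BJ)/def2-SVP, and every other level here is a single point on those geometries. How high is the barrier, then, and what happens to that number when you change the level? Here the level is B3LYP-D3(BJ)/def2-SVP in the gas phase, energies are told in electronic energy and a barrier is measured from the separated molecules, save where something else is named. At the geometry's own level, you have a barrier of 15.2 kcal/mol in electronic energy above the separated molecules at B3LYP-D3(BJ)/def2-SVP in the gas phase. The step comes with a reaction energy that comes to -30.8 kcal/mol in electronic energy between the separate, relaxed molecules of the two sides at B3LYP-D3(BJ)/def2-SVP in the gas phase.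

What if you keep the functional and change only the basis set? On those geometries, you find a barrier of 14.4 kcal/mol in electronic energy above the separated molecules at B3LYP-D3(BJ)/6-31G(d)//B3LYP-D3(BJ)/def2-SVP in the gas phase. For the reaction, you get a reaction energy that comes to -30.5 kcal/mol in electronic energy between the separate, relaxed molecules of the two sides at B3LYP-D3(BJ)/6-31G(d)//B3LYP-D3(BJ)/def2-SVP in the gas phase. In electronic energy in the gas phase, the change from B3LYP-D3(BJ)/def2-SVP to B3LYP-D3(BJ)/6-31G(d)//B3LYP-D3(BJ)/def2-SVP moves the barrier, counted from the separated molecules, by 0.8 kcal/mol: the two values count as about the same.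

Now change both the functional and the basis set. What does M06-2X/6-311+G(d,p) give? On the same geometries, you have a barrier of 20.4 kcal/mol in electronic energy above the separated molecules at M06-2X/6-311+G(d,p)//B3LYP-D3(BJ)/def2-SVP in the gas phase. The reaction side reads as a reaction energy that comes to -31.9 kcal/mol in electronic energy between the separate, relaxed molecules of the two sides at M06-2X/6-311+G(d,p)//B3LYP-D3(BJ)/def2-SVP in the gas phase. In electronic energy in the gas phase, the change from B3LYP-D3(BJ)/def2-SVP to M06-2X/6-311+G(d,p)//B3LYP-D3(BJ)/def2-SVP raises the barrier, counted from the separated molecules, by 5.2 kcal/mol.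

One level remains, with a third functional and a triple-zeta basis set. What about ωB97X-D/def2-TZVP? Here you find a barrier of 22.8 kcal/mol in electronic energy above the separated molecules at ωB97X-D/def2-TZVP//B3LYP-D3(BJ)/def2-SVP in the gas phase. For the reaction, you have a reaction energy that comes to -30.5 kcal/mol in electronic energy between the separate, relaxed molecules of the two sides at ωB97X-D/def2-TZVP//B3LYP-D3(BJ)/def2-SVP in the gas phase. In electronic energy in the gas phase, the change from B3LYP-D3(BJ)/def2-SVP to ωB97X-D/def2-TZVP//B3LYP-D3(BJ)/def2-SVP raises the barrier, counted from the separated molecules, by 7.6 kcal/mol.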